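Student: How close does a forecast from the structures alone come to the barrier and the transition state of this ring closure?

Tutor: Let us begin with what the forecaster could see, and what it could not. It had the structures of both partners and of the product, the list of bonds that change, the level of theory and the medium. It had no energy, no length and no bond order from the calculation. You can stand where it stood, so look at the molecules with me. Partner A is `[CH2:8]=[C:5]=O`, which bears C5 and C8, and partner B is `CC(C)(C)OC[CH:2]=[O:4]`, which bears C2 and O4. The product is drawn with a four-membered ring, and the tert-butoxymethyl group stays attached to that ring. Two bonds form, C8-C2 and C5-O4. C8-C5 and C2-O4 each drop to a single bond.

Now follow the reasoning from those drawings. The forecaster reasoned that C5 would be strongly electrophilic as the central carbon of partner A. It judged O4 to be the best nucleophilic site of partner B. The forecaster concluded that O4 should attack C5 in the leading interaction of the step. That contact should be the advanced one at the transition state, and C8-C2 should be the lagging one. The forecaster argued that the closure should be demanding with no catalyst to activate either partner. It thought the orbitals would be poorly matched in a four-membered arrangement. It guessed a figure for the barrier from that reasoning and a length for each forming bond. The forecaster reasoned that the advanced contact and the lagging contact would average out midway along the path, and it concluded that the transition state would be central.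

Turn now to the calculation, and take each item in turn. The path has a single stage, and the saddle point on it has a single imaginary frequency of 465i cm-1. Take the carbon-carbon contact to begin with. The optimised structure has a C8-C2 distance of 2.33 Å at the transition state. The forecast of 2.35 Å for C8-C2 is 0.02 Å longer than the calculated value and counts as a hit. For comparison, the path ends with a C8-C2 distance of 1.54 Å at the product end of the path. The carbon-oxygen contact comes next, and at the saddle point the calculation places a C5-O4 distance of 1.67 Å at the transition state. For this distance, the forecast of 1.85 Å for C5-O4 is 0.18 Å longer than the calculated value. The path closes with a C5-O4 distance of 1.37 Å at the product end of the path.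

With the geometry in hand, we can ask how high the climb is. Barriers are counted from the complex of the two partners; unless something else is named they are given in free energy (harmonic, 1 M), in the gas phase, at ωB97M-V/def2-TZVP//B3LYP-D3(BJ)/def2-SVP. One figure on a different footing is a barrier in electronic energy above the separated molecules at B3LYP-D3(BJ)/def2-SVP in the gas phase that comes to 21.9 kcal/mol. On the convention just stated, the step has a barrier in free energy (harmonic, 1 M) above the complex of the two partners at ωB97M-V/def2-TZVP//B3LYP-D3(BJ)/def2-SVP in the gas phase that comes to 34.3 kcal/mol. The blind forecast of 38.0 kcal/mol for the barrier in free energy (harmonic, 1 M) above the complex of the two partners at ωB97M-V/def2-TZVP//B3LYP-D3(BJ)/def2-SVP in the gas phase lies 3.7 kcal/mol over the calculated value. Across the whole step the calculation has a -20.4 kcal/mol reaction energy in free energy (harmonic, 1 M) between the minima at the two ends of the path at ωB97M-V/def2-TZVP//B3LYP-D3(BJ)/def2-SVP in the gas phase.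

What does reaching the saddle point cost each partner? The electronic distortion energy of partner B at B3LYP-D3(BJ)/def2-SVP in the gas phase, 7.3 kcal/mol, is smaller than that of partner A, 24.4 kcal/mol. Set against those costs stands an electronic interaction energy of -9.7 kcal/mol between the two distorted partners at the transition state at B3LYP-D3(BJ)/def2-SVP in the gas phase. Next we can look at the frontier orbitals of the two partners. The gap from the HOMO of partner A to the LUMO of partner B at B3LYP-D3(BJ)/def2-SVP, 5.8 eV, and the gap from the HOMO of partner B to the LUMO of partner A at B3LYP-D3(BJ)/def2-SVP, 5.6 eV, are about the same.

For the bonds themselves we need one convention: bond orders are Wiberg bond orders in the IAO basis and charges are IAO charges, at B3LYP-D3(BJ)/def2-SVP. Charge passes between the partners, since partner A has taken up 0.08 e of charge at the transition state, and partner B has given up 0.08 e of charge at the transition state. Now we come to how far the bonds have travelled. The forming pair shows C8-C2 with a bond order of 0.36 at the transition state and C5-O4 with a bond order of 0.55. The two bonds that were double in the partners show C8-C5 with a bond order of 1.36 and C2-O4 with a bond order of 1.39. Measured as progress, C8-C2 has covered 36% of the way to its product bond order, and C5-O4 has covered 52% of the way to its product bond order. On average the two forming bonds stand at 44% of their change in bond order, and the calculation assigns a synchronicity of 0.83 at the transition state. The motion over the saddle point divides as well: C8-C2 makes up 46% of the stretching of the two forming bonds in the imaginary mode, and C5-O4 makes up 54% of the stretching of the two forming bonds in the imaginary mode. The blind forecast that the transition state would be central holds: this is a central transition state.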